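In the reactant `C/[N:9]=[C:5](\C)C[CH:8]=O` the imine carbon C5 carries a methyl group and a methylene group, the imine nitrogen N9 carries a methyl group, and the methylene group links C5 to the aldehyde carbon C8, which bears the oxygen and H8. The step is drawn as `C/[N:9]=[C:5](\C)C[CH:8]=O>>C[N:9]1[C:8](=O)C[CH:5]1C`. C5-H8 and C8-N9 form, C8-H8 breaks, and C5-N9 drops to a single bond. The product `CC1CC(=O)N1C` holds a four-membered ring with a carbonyl group and a methyl group on its nitrogen.

The forecaster reasoned that N9 would use its lone pair to attack the carbonyl carbon C8 first. That attack should make C5 strongly electrophilic and loosen C8-H8. H8 should then shift to C5 as a hydride-like unit, which would put C8-N9 ahead of C5-H8. The hydrogen shift should complete in a recognisable second phase behind the saddle. The path should therefore run in two stages. The forecaster argued that the four-centred hydrogen transfer would be geometrically awkward. It reasoned that the imine nitrogen would be a weak nucleophile toward a neutral aldehyde and that separated charge would be poorly stabilised. Each of these should add to the barrier. The forecaster judged that the product would lie only moderately under the reactant, which should place the transition state at a central position.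

In the calculation, energies are given in electronic energy at B3LYP-D3(BJ)/def2-SVP in the gas phase, unless something else is named, and a barrier is counted from the minimum at the reactant end of the path. Throughout, by bond order is meant the Wiberg bond order in the IAO basis, by charge the IAO charge. For the atoms H8, C5, C8 and N9, 2% into the stretch of the path in which the bonds change, the electronic energy at B3LYP-D3(BJ)/def2-SVP in the gas phase stands at 29.5 kcal/mol above the minimum at the reactant end of the path; C5-H8 is 2.43 Å long (bond order 0.00), C8-N9 is 2.06 Å long (0.20), C8-H8 is 1.13 Å long (0.89).

Where does the transition state lie? The transition state lies at 60% of the stretch of the path in which the bonds change. The blind forecast that the transition state would be central holds: judged by how far the bond changes have come at the transition state, 45% on average (under 40% early, over 60% late), the transition state is central; the per cent of the stretch says where it lies on the way, which is another measure.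

How high is the saddle? The calculation gives an 83.1 kcal/mol barrier in electronic energy above the minimum at the reactant end of the path at ωB97M-V/def2-TZVP//B3LYP-D3(BJ)/def2-SVP in the gas phase. The path's own energies yield an 81.7 kcal/mol barrier in electronic energy above the minimum at the reactant end of the path at B3LYP-D3(BJ)/def2-SVP in the gas phase. The blind forecast of 48.0 kcal/mol for the barrier in electronic energy above the minimum at the reactant end of the path at B3LYP-D3(BJ)/def2-SVP in the gas phase lies 33.7 kcal/mol under the calculated value.

Do the bonds change together or one after the other? The blind forecast that C8-N9 would change before C5-H8 along the path has the numbers leaning in its favour: they put C8-N9 ahead, though not by enough on every measure for a firm call. C8-N9 is half changed at 55% of the stretch of the path in which the bonds change, C8-H8 is half changed at 58% of that stretch, and C5-H8 is half changed at 67% of that stretch. At the transition state, C8-H8 and C8-N9 are about equally far along. As to the form of the path, the blind forecast that the path would run in two stages does not hold: the path runs in one stage.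

Returning to H8, C5, C8 and N9, 100% into the stretch of the path in which the bonds change, the electronic energy at B3LYP-D3(BJ)/def2-SVP in the gas phase stands at 7.9 kcal/mol above the minimum at the reactant end of the path; C5-H8 is 1.11 Å long (bond order 0.91), C8-N9 is 1.47 Å long (1.03), C8-H8 is 2.19 Å long (0.00). The point at 100% of that stretch is not the path's end: its energy stands 25.9 kcal/mol above the minimum at the product end of the path. The step shows a reaction energy of -18.0 kcal/mol in electronic energy between the minima at the two ends of the path at B3LYP-D3(BJ)/def2-SVP in the gas phase.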